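Let us start with what stands on the board. The diene `[CH2:4]=[CH:5]/[CH:6]=[CH:8]/OC` carries a methoxy group on C8, and its other end, C4, is a plain methylene end. The alkene `N#C/[CH:1]=[CH:3]/Cl` has a cyano group on C1 and a chlorine on C3. Two new bonds are drawn, C4-C3 and C8-C1, so a cyclohexene closes, with the methoxy and cyano groups on neighbouring ring carbons, as in `CO[C@@H]1C=CC[C@H](Cl)[C@H]1C#N`. The reacting atoms form a ring of six atoms at the transition state, and the path we look at is the exo one.

What would one say without a computer? The forecaster reasoned that the methoxy group feeds electrons into the diene and that the cyano group pulls them out of the alkene. It reasoned that the carbon bearing the one group meets the carbon bearing the other, so the barrier should sit below that of a pair without such groups. For the reaction energy the forecaster argued that two pi bonds are traded for two sigma bonds, which should release a good deal of energy. It thought that the diene's lost conjugation with the methoxy group would take some of that back.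

Now we need a convention: unless something else is named, an energy here is an electronic energy at ωB97M-V/def2-TZVP on geometries from B3LYP-D3(BJ)/def2-SVP in the gas phase, and a barrier is counted from the separated molecules. For the saddle point the calculation finds a 17.7 kcal/mol barrier in electronic energy above the separated molecules at ωB97M-V/def2-TZVP//B3LYP-D3(BJ)/def2-SVP in the gas phase. The blind forecast of 19.0 kcal/mol for the barrier in electronic energy above the separated molecules at ωB97M-V/def2-TZVP//B3LYP-D3(BJ)/def2-SVP in the gas phase came out 1.3 kcal/mol too high, which counts as a hit. On the energy of the whole step: the blind forecast of -35.0 kcal/mol for the reaction energy in electronic energy between the separate, relaxed molecules of the two sides at ωB97M-V/def2-TZVP//B3LYP-D3(BJ)/def2-SVP in the gas phase came out 8.0 kcal/mol too high.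

That was the bare electronic energy, and we can walk through the other kinds. With the vibrations' lowest level included we have an 18.9 kcal/mol barrier in electronic energy with zero-point energy above the separated molecules at ωB97M-V/def2-TZVP//B3LYP-D3(BJ)/def2-SVP in the gas phase. The enthalpy of activation is the heat content of the transition state minus that of the starting point, thermal energy of motion included. Here it comes out as an 18.4 kcal/mol barrier in enthalpy above the separated molecules at ωB97M-V/def2-TZVP//B3LYP-D3(BJ)/def2-SVP in the gas phase. The next kind is the free energy, where we get a 31.6 kcal/mol barrier in free energy (harmonic, 1 atm) above the separated molecules at ωB97M-V/def2-TZVP//B3LYP-D3(BJ)/def2-SVP in the gas phase. Treating the low modes differently leaves us with a 32.3 kcal/mol barrier in free energy (low modes after Grimme, 1 atm) above the separated molecules at ωB97M-V/def2-TZVP//B3LYP-D3(BJ)/def2-SVP in the gas phase. Changing the standard state as well, we write down a 30.4 kcal/mol barrier in free energy (low modes after Grimme, 1 M) above the separated molecules at ωB97M-V/def2-TZVP//B3LYP-D3(BJ)/def2-SVP in the gas phase.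

The remaining question is from where we count. The two partners form a complex, and from it the same saddle point shows a 19.5 kcal/mol barrier in electronic energy above the complex of the two partners at ωB97M-V/def2-TZVP//B3LYP-D3(BJ)/def2-SVP in the gas phase. In free energy that starting point means a 23.3 kcal/mol barrier in free energy (harmonic, 1 atm) above the complex of the two partners at ωB97M-V/def2-TZVP//B3LYP-D3(BJ)/def2-SVP in the gas phase.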